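Start with what you can read off the drawing, the groups on and next to the reacting atoms: `CC(C)(Cl)[CH:5]=[O+:4][BH3-:1]>>CC(C)(Cl)[CH2:5][O:4][BH2:1]`. The step drawn here, read from left to right, is a hydride shift from boron to carbon in the Lewis adduct of a borane and a carbonyl compound.

What do you see on the left? One molecule, an aldehyde whose oxygen O4 is bound to boron, and the drawing puts a formal plus on O4 and a formal minus on B1. B1 carries three hydrogens, and H1 is the one to watch. C5 is the carbonyl carbon; it bears one hydrogen of its own, and next to it stands a carbon with a chlorine and two methyl groups. And on the right? One neutral molecule, an alkoxyborane, with no formal charges left. Which bond is new? H1-C5 forms, so C5 now holds two hydrogens. Which bond is gone? B1-H1 breaks, which leaves B1 with two hydrogens. C5-O4, drawn double on the left, drops to a single bond.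

Throughout this class one molecule becomes another; geometries, harmonic frequencies and energies are all computed at B3LYP-D3(BJ)/def2-SVP in the gas phase; for both reaction energies the reactant side's energy is taken off the product side's: a difference between the reactant and the product, each at its lowest located minimum; 298.15 K, every species an ideal gas at 1 atm. This step has an electronic reaction energy of -41.4 kcal/mol; in free energy it stands at -38.1 kcal/mol: a correction of +3.3 kcal/mol. +1.0 kcal/mol is the entropy term by itself: with the count of molecules unchanged, translation carries over and rotation nearly so; the remaining +2.3 kcal/mol of the correction comes from zero-point energy and thermal enthalpy. For the 14,077 computed steps of whatever class in which one molecule becomes another, the largest with 26 non-hydrogen atoms, the median of the corrections is 0.0 kcal/mol and four in five fall between -1.7 kcal/mol and +2.8 kcal/mol; so a step of no known class is estimated by its electronic reaction energy unchanged, with 2.8 kcal/mol as the margin. +2.8 kcal/mol is the median correction of 253 counted steps of this one class; four in five of them lie from +1.7 kcal/mol to +3.7 kcal/mol; this step's own correction lies inside that range. The reaction energy in free energy of a further step of this class is estimated by its electronic reaction energy plus 2.8 kcal/mol, the margin being 1.1 kcal/mol, as far as that range reaches from the median; the margins told here describe the correction's spread, not the reaction energy's accuracy. Worked on this step, the rule by the count of molecules keeps -41.4 kcal/mol; computed: -38.1 kcal/mol; 3.3 kcal/mol apart, outside the count's margin of 2.8 kcal/mol. By the class's median, -41.4 kcal/mol plus 2.8 kcal/mol, the estimate for this step is -38.6 kcal/mol: a gap of 0.5 kcal/mol to the computed -38.1 kcal/mol, inside the class's margin of 1.1 kcal/mol; of the two the class's rule lands nearer.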